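Start with what you can read off the structures, so take a look at the reaction as drawn: `C[C:4](=[CH2:2])[O:1][CH2:3]/[CH:8]=[CH:5]/C1CCC1>>C[C:4]([CH2:2][C@H:5](C1CCC1)[CH:8]=[CH2:3])=[O:1]`. What sits on the reacting atoms? On the left, O1 is an ether oxygen with two different neighbours. One neighbour is C4, which carries a methyl group and a double bond to the methylene end C2. The other neighbour is C3, a methylene carbon joined to C8. C8 is double-bonded to C5, and C5 carries one hydrogen and the cyclobutyl ring, a ring of four carbons. So you have a chain of six atoms, C2, C4, O1, C3, C8, C5, with a double bond at each end.

What does the right-hand side look like? C4 still has its methyl group, but O1 is now a carbonyl oxygen on it. C2 is a methylene carbon linking C4 to C5. C5 keeps the cyclobutyl ring and is a stereocentre as drawn, and C8 and C3 make up a vinyl group on it.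

Which bonds have to change? C2-C5 forms, and O1-C3 breaks. C2 and C5 are the two ends of the chain, and O1-C3 is its middle bond. In the same step, C4-O1 rises to a double bond and C3-C8 rises to a double bond, while C2-C4 drops to a single bond and C8-C5 drops to a single bond. The methyl group and the cyclobutyl ring are simply carried along.

What shape does the transition state take? In the calculation the reacting atoms form a ring of six atoms there, and that ring is a boat. So how high is the pass?

Each number in a solvent rests on single points at the gas-phase geometries, in electronic energy at B3LYP-D3(BJ)/def2-SVP, and is set against the gas phase; the barrier is counted from the minimum at the reactant end of the path; up to 0.5 kcal/mol counts as about the same. The calculation gives a barrier of 28.5 kcal/mol in the gas phase for the passage from the ether to the ketone. Acetonitrile lowers the barrier by 1.6 kcal/mol in the conductor-like model and lowers it by 1.0 kcal/mol in SMD. Toluene lowers the barrier by 0.8 kcal/mol in the conductor-like model and lowers it by 0.4 kcal/mol in SMD: the second counts as about the same as in the gas phase. Of the two solvents in the conductor-like model, acetonitrile gives the lower barrier, by 0.8 kcal/mol. The charges are IAO charges. The labelled atoms as drawn are the six atoms of the chain, O1, C2, C3, C4, C5 and C8, and at them C2-C5 forms, O1-C3 breaks, C4-O1 and C3-C8 rise to a double bond, and C2-C4 and C8-C5 drop to a single bond. Signs aside, the labelled atoms bear 0.17 e more charge at the transition state than at the reactant end of the path. In every 100 steps computed alike whose labelled atoms bear over 0.10 e more charge, signs aside, at the transition state, acetonitrile in the conductor-like model lowers the barrier in 64, raises it in 16 and leaves it about the same in 20: this step belongs to the 64 with the lower barrier; in SMD acetonitrile lowers this step's barrier.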